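Which bonds form and which are lost in the step `[CH:5]#[N+:8][CH2-:9].COC(=O)C1=CC(=O)[CH:7]=[CH:4]C1=O>>COC(=O)C1=CC(=O)[C@@H:7]2[CH2:9][N:8]=[CH:5][C@@H:4]2C1=O`, and what sits at its reacting atoms? On the left, C4 and C7 are the two carbons of a carbon-carbon double bond in a six-membered cyclic dione, and each bears one hydrogen. A ketone carbonyl group stands next to each of them, and the ring carbon beyond the carbonyl next to C4 carries the methyl ester group. The other molecule on the left is an open chain of three atoms: C5 bears one hydrogen and a triple bond to N8, which has the formal positive charge, while C9 is a methylene end with the formal negative charge. As drawn, from left to right, this step is a 1,3-dipolar cycloaddition of a nitrile ylide to an alkene. Two bonds form, C5-C4 and C9-C7, and each joins one end of the three-atom chain to one carbon of the alkene. C4-C7 drops to a single bond. The triple bond at N8 is a double bond on the right, with C5 at its other end. Both formal charges are gone, and the product is one neutral molecule. It holds a new five-membered ring fused to the six-membered ring. C4 and C7 are the two atoms shared by these rings, and both are drawn as stereocentres. A reaction energy here is the product side's energy less the reactant side's, taken between the separate, relaxed molecules of the two sides; the class is one in which two molecules become one; the level is B3LYP-D3(BJ)/def2-SVP in the gas phase, for geometries and harmonic frequencies too. This step has an electronic reaction energy of -65.3 kcal/mol; with zero-point energy it stands at -59.4 kcal/mol: a correction of +5.9 kcal/mol. Every vibration keeps some energy even at absolute zero, its zero-point energy; where two molecules join, part of their translation and rotation turns into new vibrations, which add to the product side's zero-point energy. Class aside, over 22,029 computed steps in which two molecules become one, none larger than 28 non-hydrogen atoms, the middle one of the corrections is +4.5 kcal/mol; four in five stay between +3.4 kcal/mol and +5.6 kcal/mol; for a similar step of a class not counted here: add 4.5 kcal/mol to its electronic reaction energy; margin 1.1 kcal/mol. That count is mostly of cycloadditions, though, and a whole class of any kind can lie outside its margin. +6.1 kcal/mol is the median correction of 262 counted steps of this one class; four in five of them lie from +5.6 kcal/mol to +6.6 kcal/mol; the step told here stands inside that range. To estimate the reaction energy with zero-point energy of a further step of this class, add 6.1 kcal/mol to its electronic reaction energy and allow 0.5 kcal/mol (how far that range reaches from its median); neither margin says how accurate a reaction energy is at this level: each measures the spread of the correction. On this step, by the count of molecules alone, -65.3 kcal/mol plus 4.5 kcal/mol gives -60.8 kcal/mol, 1.4 kcal/mol from the computed -59.4 kcal/mol: outside the count's margin of 1.1 kcal/mol. By the class's rule the estimate is -65.3 kcal/mol plus 6.1 kcal/mol, or -59.2 kcal/mol: a gap of 0.2 kcal/mol to the computed -59.4 kcal/mol, inside that rule's margin of 0.5 kcal/mol; on this step the class's rule is the closer of the two. B3LYP-D3(BJ)/def2-SVP puts this step's electronic reaction energy too high: on the same geometries ωB97M-V/def2-TZVP gives -72.8 kcal/mol.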